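I start with what is drawn. The reactant is `c1cc([CH2:5]/[CH:2]=[CH:8]\[CH:9]=[CH2:4])ccn1`. C5 is a saturated carbon. It carries H5, a second hydrogen, the pyridine ring at the position opposite the nitrogen, and the chain carbon C2. From C2 the chain runs through C8 and C9 to C4, a terminal methylene end. As drawn, there is a double bond from C2 to C8 and another from C9 to C4.

The product is `c1cc(/[CH:5]=[CH:2]\[CH:8]=[CH:9]/[CH3:4])ccn1`. The former H5 now sits on C4, which has become a methyl group. So H5-C5 breaks and H5-C4 forms. C5-C2 rises to a double bond. C8-C9 rises to a double bond. C2-C8 drops to a single bond. C9-C4 drops to a single bond. The new double bond at C5 stands directly next to the ring.

What would one say from the structures alone? The forecaster pictured H5 bridging C5 and C4 while the double bonds reorganise. It reasoned that breaking and forming would be a single event, so it expected one stage with neither bond leading. For the barrier, the forecaster reasoned from what shifts of this kind in open-chain dienes usually cost. It thought the pyridine ring should spread out the character developing on the carbon that gives up its hydrogen. It also thought the product should profit from conjugation between the new double bond and the ring, so the step was expected to release energy. Both effects were expected to trim the barrier, though the forecaster judged the ring's help to be limited. From the expected energy release the forecaster inferred an early transition state, with H5 expected to be still closer to C5.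

Now I walk the path. I fix my conventions before any value appears: the level is B3LYP-D3(BJ)/def2-SVP in the gas phase and the energies are given in electronic energy, unless something else is named; a barrier is counted from the minimum at the reactant end of the path. One more convention: by bond order is meant the Wiberg bond order in the IAO basis, by charge the IAO charge.

I begin near the reactant end and look at where H5 stands between its two carbons. In the calculation, 5% into the stretch of the path in which the bonds change, the electronic energy at B3LYP-D3(BJ)/def2-SVP in the gas phase stands at 12.5 kcal/mol above the minimum at the reactant end of the path; H5-C4 is 2.00 Å long (bond order 0.06), H5-C5 is 1.11 Å long (0.86).

Next question: where is the top? The computed path answers that the transition state lies at 48% of the stretch of the path in which the bonds change. On its placement, the blind forecast that the transition state would be early does not hold: judged by how far the bond changes have come, the transition state is central.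

How high is it? The climb comes out as a barrier in electronic energy above the minimum at the reactant end of the path at B3LYP-D3(BJ)/def2-SVP in the gas phase that comes to 30.5 kcal/mol. A second level on the same geometries yields a barrier in electronic energy above the minimum at the reactant end of the path at ωB97M-V/def2-TZVP//B3LYP-D3(BJ)/def2-SVP in the gas phase that comes to 35.6 kcal/mol. Set against the path's own value, the blind forecast of 33.0 kcal/mol for the barrier in electronic energy above the minimum at the reactant end of the path at B3LYP-D3(BJ)/def2-SVP in the gas phase was 2.5 kcal/mol too high.

Now the two bonds to H5. I ask where each reaches its midpoint. For the breaking bond, H5-C5 is half changed at 47% of the stretch of the path in which the bonds change. For the forming bond, H5-C4 is half changed at 49% of that stretch. Turning to the sequence: the blind forecast that the two bonds would change together along the path holds: along the path H5-C5 and H5-C4 change together. The forecast that the path would run in one stage holds: along the path the bonds change in one stage.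

I finish on the product side and look again at H5 and its two carbons. According to the calculation, 75% into the stretch of the path in which the bonds change, the electronic energy at B3LYP-D3(BJ)/def2-SVP in the gas phase stands at 19.3 kcal/mol above the minimum at the reactant end of the path; H5-C4 is 1.13 Å long (bond order 0.83), H5-C5 is 1.85 Å long (0.10).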